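`[N-:4]=[N+:6]=[O:7].C[C:5](Oc1ccccc1)=[CH2:8]`

Five atoms make up the ring I have to watch: N4, N6, O7, C8 and C5. I write the step down so that I can see them. The reaction as drawn is `[N-:4]=[N+:6]=[O:7].C[C:5](Oc1ccccc1)=[CH2:8]>>C[C@:5]1(Oc2ccccc2)[N:4]=[N:6][O:7][CH2:8]1`.

The step drawn here, read from left to right, is a 1,3-dipolar cycloaddition of nitrous oxide to an alkene.

Now I read the left side, one partner at a time. One partner is `[N-:4]=[N+:6]=[O:7]`, a chain of three atoms. N4 is its nitrogen end and carries the formal negative charge. N6 is the middle atom and carries the formal positive charge. O7 is the oxygen end. As drawn, N6 is doubly bonded to both of its neighbours. The other partner is `[CH2:8]=[C:5](C)Oc1ccccc1`. Its double bond joins C5 and C8. C8 is a methylene end. C5 carries a methyl group and an oxygen, and that oxygen carries a phenyl ring.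

I count the new bonds. Two bonds form: O7-C8 and N4-C5. So O7 goes to the methylene end, and N4 goes to the carbon with the methyl group. I check this against the right side, `C[C@@:5]1(Oc2ccccc2)[CH2:8][O:7][N:6]=[N:4]1`. There the ring runs N4, N6, O7, C8, C5 and back to N4. C8-C5 drops to a single bond. O7-N6 drops to a single bond. C5 now has four neighbours: N4, C8, the methyl carbon and the oxygen of the phenyl ether.

The structures are settled. What they leave open is the path, and I need my conventions in place for that. I fix them now: energies are given in electronic energy at B3LYP-D3(BJ)/def2-SVP in the gas phase, unless something else is named, and a barrier is counted from the complex of the two partners. I also note that charges are IAO charges and bond orders are Wiberg bond orders in the IAO basis.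

Where does the transition state lie?

The transition state lies at 45% of the stretch of the path in which the bonds change.

How high is the energy at that point, and how long are O7-C8 and N4-C5 there?

Once 45% of the stretch of the path in which the bonds change lies behind, the electronic energy at B3LYP-D3(BJ)/def2-SVP in the gas phase has come to 32.1 kcal/mol above the complex of the two partners; O7-C8 measures 2.02 Å (bond order 0.38), N4-C5 measures 2.06 Å (0.39).

I commit to the height of the step. In the calculation it comes out as a 32.1 kcal/mol barrier at B3LYP-D3(BJ)/def2-SVP in the gas phase, in electronic energy, above the complex of the two partners. Beside it stands a 36.7 kcal/mol barrier at ωB97M-V/def2-TZVP//B3LYP-D3(BJ)/def2-SVP in the gas phase, in electronic energy, above the complex of the two partners.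

How far have the bond changes come at the transition state?

Judged by how far the bond changes have come at the transition state, 41% on average (under 40% early, over 60% late), the transition state is central; the per cent of the stretch says where it lies on the way, which is another measure.

I write down one more fact: the path has a single stage.

Then I go on along the path and look at O7-C8 and N4-C5 again.

Once 96% of the stretch of the path in which the bonds change lies behind, the electronic energy at B3LYP-D3(BJ)/def2-SVP in the gas phase has come to 4.9 kcal/mol above the complex of the two partners; O7-C8 measures 1.52 Å (bond order 0.89), N4-C5 measures 1.63 Å (0.84).

At 96% of that stretch the path is not yet at its end: the energy there lies 5.7 kcal/mol above the minimum at the product end of the path.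

The calculation gives a -0.8 kcal/mol reaction energy at B3LYP-D3(BJ)/def2-SVP in the gas phase, in electronic energy, between the minima at the two ends of the path.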